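Take the forecaster's seat for a moment. You have the structures, the bonds that change, the level and the medium. You have no energy, no distance and no charge from the calculation. What can you read from that? Here is the reaction as drawn: `c1ccc([CH2:7][S:9][S@@:3](C2CC2)=[O:6])cc1>>C1CC1[S:3][OH:6].c1ccc([CH:7]=[S:9])cc1`. As drawn, from left to right, this step is a syn elimination of a thiosulfinate over five centres, giving a thiocarbonyl compound and a sulfenic acid.

Go through the labels with me. C7 carries the phenyl group and H7, and it is joined to S9. S9 is joined to S3, and S3 carries the oxygen O6 and a cyclopropyl group. What must change on the way across? H7-C7 breaks, H7-O6 forms, S9-S3 breaks, S3-O6 drops to a single bond and C7-S9 rises to a double bond.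

So how would somebody reason from this drawing alone? The forecaster reasoned that the phenyl group should weaken the benzylic carbon-hydrogen bond and help the new carbon-sulfur double bond. It also reasoned that the weak sulfur-sulfur bond should cost little to stretch. The forecaster expected these two features to keep the barrier down. Against them, the forecaster judged both products to be high-energy species. It concluded that the transition state should lean toward the product side and be late. The forecaster pictured S9-S3 as well extended there and H7 as well on its way to O6. From this reasoning the forecaster guessed a barrier and a length for each of H7-O6 and S9-S3.

Now open the calculation. Unless the sentence names something else, read every energy as electronic energy at ωB97M-V/def2-TZVP on geometries from B3LYP-D3(BJ)/def2-SVP in the gas phase and every barrier as measured from the reactant at its lowest located minimum.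

How high is the climb? The calculation gives a 26.3 kcal/mol barrier in electronic energy above the reactant at its lowest located minimum at ωB97M-V/def2-TZVP//B3LYP-D3(BJ)/def2-SVP in the gas phase. The blind forecast of 32.0 kcal/mol for the barrier in electronic energy above the reactant at its lowest located minimum at ωB97M-V/def2-TZVP//B3LYP-D3(BJ)/def2-SVP in the gas phase proved 5.7 kcal/mol too high.

And what lies at the far side of the step? There you meet a reaction energy that comes to 17.0 kcal/mol in electronic energy between the separate, relaxed molecules of the two sides at ωB97M-V/def2-TZVP//B3LYP-D3(BJ)/def2-SVP in the gas phase.

Turn to the geometry, and begin with the sulfur-sulfur bond. The optimised reactant has S9-S3 measuring 2.22 Å at the reactant end of the path, and the saddle point has S9-S3 measuring 2.56 Å at the transition state. The forecast of 2.72 Å for S9-S3 proved 0.16 Å too long.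

What about the hydrogen in transit? The bond it leaves starts from H7-C7 measuring 1.10 Å at the reactant end of the path and reaches H7-C7 measuring 1.37 Å at the transition state. Its new bond settles at H7-O6 measuring 0.98 Å at the product end of the path, and at the saddle point you find H7-O6 measuring 1.23 Å at the transition state. The forecast of 1.25 Å for H7-O6 proved 0.02 Å too long, which counts as a hit.

One angle completes the geometry: the same structure has an angle H7-C7-S9-S3 of 3° at the transition state.

Now look at the electrons. Charges are IAO charges and bond orders are Wiberg bond orders in the IAO basis, at B3LYP-D3(BJ)/def2-SVP. Compare 0.96 e on S3 at the reactant end of the path with 0.71 e on S3 at the transition state. Do the same for the oxygen: -0.81 e on O6 at the reactant end of the path against -0.65 e on O6 at the transition state. Then take the migrating atom: 0.16 e on H7 at the reactant end of the path against 0.25 e on H7 at the transition state.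

What do the bonds look like at the top of the climb? The new bond appears as H7-O6 with a bond order of 0.45. Beside it you have H7-C7 with a bond order of 0.43 and S9-S3 with a bond order of 0.43. The bond order of H7-C7 at the transition state, 0.43, and that of S9-S3, 0.43, are about the same. For the carbon-sulfur bond the calculation has C7-S9 with a bond order of 1.31 at the transition state.

How much of each journey is done at that point? H7-O6 has made 53% of its change in bond order, and H7-C7 has made 55% of its change in bond order. At the transition state, H7-C7 and H7-O6 are about equally far along, and along the path H7-C7 and H7-O6 change together. S9-S3 has made 49% of its change in bond order at the transition state. The three forming and breaking bonds have made 52% of their change in bond order on average. The path runs in one stage.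

And the look of the transition state? The blind forecast that the transition state would be late does not hold: the saddle point is central.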